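`C[Si](C)(C)C[C@H:4]1O[CH2:8][CH:9]=[CH:3]1`

On either side of the ring oxygen you find a reacting carbon, C4 with its trimethylsilylmethyl group and C8 with its two hydrogens, in this reaction: `C[Si](C)(C)C[C@H:4]1O[CH2:8][CH:9]=[CH:3]1>>C[Si](C)(C)C[c:4]1o[cH:8][cH:9][cH:3]1.[H][H]`. The step drawn here, read from left to right, is a loss of dihydrogen from a five-membered ring (a 1,4-elimination across the ring).

What is the starting molecule? You have a dihydrofuran, a five-membered ring of one oxygen and four carbons. Walk round it and you meet the oxygen, C8, C9, C3 and C4, and then the oxygen again, with the ring's one double bond between C9 and C3. C4 is a stereocentre as drawn. It carries the oxygen, C3, the hydrogen H4 and a methylene group, and that methylene is joined to the silicon of a trimethylsilyl unit. C8 is a ring methylene: it carries the oxygen, C9, H8 and a second hydrogen, which stays in place. C9 and C3 each carry one hydrogen and no other group.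

Which hydrogens leave? H4 comes from C4 and H8 from C8. The H4-C4 bond breaks, the C8-H8 bond breaks, and the new H4-H8 bond forms, which gives `[H][H]`. And the ring? C4-C3 rises to a double bond, C9-C8 rises to a double bond, and C3-C9 drops to a single bond. Neither carbon-oxygen bond is among the bonds that change.

What do you hold at the end? You hold the furan `C[Si](C)(C)C[c:4]1[cH:3][cH:9][cH:8]o1`, with its two new ring double bonds. C4 now bears the side chain as its one group beyond the ring, and C8 bears one hydrogen.

On geometries from B3LYP-D3(BJ)/def2-SVP throughout: electronic energies in the gas phase, with barriers from the reactant at its lowest located minimum. The barrier of this step: 50.0 kcal/mol at B3LYP/def2-SVP; 48.5 kcal/mol at B3LYP-D3(BJ)/def2-SVP; the move, -1.5 kcal/mol. For that change the class's median is -1.5 kcal/mol over 159 steps computed alike; eight of ten lie between -2.1 kcal/mol and -0.9 kcal/mol; this step lies inside that span. A next step of this class computed alike: its barrier at B3LYP/def2-SVP plus the class's median, give or take 0.6 kcal/mol, is what to expect at B3LYP-D3(BJ)/def2-SVP: it held in eight of ten or more of these steps. On this step itself 50.0 kcal/mol with the median added gives 48.5 kcal/mol, 0.0 kcal/mol from the 48.5 kcal/mol at B3LYP-D3(BJ)/def2-SVP: within that allowance; taken as it is, the barrier at B3LYP/def2-SVP misses that at B3LYP-D3(BJ)/def2-SVP by 1.5 kcal/mol; this step is one of the 159 steps counted.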